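The reaction as drawn is `C/[N:5]=[CH:2]/[CH-:9][N+:6]#[C:1]c1ccc(C#N)cc1>>C[n:5]1[cH:2][cH:9][n:6][c:1]1-c1ccc(C#N)cc1`. As drawn, from left to right, this step is a ring closure of a C-imidoyl nitrile ylide to an imidazole. The one bond that has to be made is C1-N5, and no bond breaks outright in the drawing. In the reactant, N5 is a nitrogen that bears a methyl group and is doubly bonded to C2, which carries one hydrogen. C2 is singly bonded to C9, which carries one hydrogen and the formal negative charge. C9 is attached to N6, the nitrogen with the formal positive charge, and N6 is triply bonded to C1. C1 carries a benzene ring with a cyano group in the para position. The new bond C1-N5 joins the two ends of this open chain. In one Kekulé drawing of the product, C2-N5 drops to a single bond, C9-C2 rises to a double bond, and C1-N6 stands as a double bond where the reactant has a triple bond. The product carries no formal charge. Its ring has five atoms, two of them nitrogen. C1 becomes the ring carbon between N5 and N6. Nothing was optimised in a solvent model: the gas-phase geometries are kept, and the energy in such a model is computed on them as they are; each barrier stands above the reactant at its lowest located minimum; every barrier here is an electronic energy at B3LYP-D3(BJ)/def2-SVP. For this step a barrier of 1.2 kcal/mol in the gas phase stands beside one of 2.2 kcal/mol in a conductor-like polarizable continuum model of acetonitrile, and the shift is +1.0 kcal/mol. Across the 64 steps counted in this class, the shift of the barrier has +0.9 kcal/mol as its median and +0.4 kcal/mol to +1.3 kcal/mol as the span of eight in ten; this step, itself counted, lies within that span. As for a further step of this class, the estimate of the barrier in the conductor-like model of acetonitrile is the value in the gas phase plus 0.9 kcal/mol; the margin on that is 0.5 kcal/mol, the span's greatest distance from the median; the margin takes up the spread of the shift: how near a continuum model comes to a real solvent is another matter; more than half of the median shift is margin here (0.5 kcal/mol of 0.9 kcal/mol): the direction carries to a further step, the size much less so. For the step at hand, 1.2 kcal/mol plus 0.9 kcal/mol gives 2.1 kcal/mol, beside 2.2 kcal/mol computed in the conductor-like model of acetonitrile, so that 0.1 kcal/mol lies between the two, inside the margin; the barrier in the gas phase, left as it is, lies 1.0 kcal/mol from the value computed in the conductor-like model of acetonitrile.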